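Between `C[C:2](=[O:9])[CH:5]=[C:3]=[O:10]` and `COC[C:4]#[CH:1]` the bonds to be made are O9-C1 and C3-C4, or else O9-C4 and C3-C1, and neither pairing has to break a bond outright. What has to be known before anything else is what these labels stand for. O9 is the acyl oxygen, double-bonded to C2, which also bears a methyl group. C3 is the ketene carbon, double-bonded to C5 and to O10. The other molecule offers the two carbons of its triple bond: C1 carries a hydrogen and C4 carries the methoxymethyl group. C4 is therefore the substituted carbon, and the fork is a question of where it goes.

If the substituted carbon goes to the ketene carbon, the reaction is `C[C:2](=[O:9])[CH:5]=[C:3]=[O:10].COC[C:4]#[CH:1]>>COC[c:4]1[c:3](=[O:10])[cH:5][c:2](C)[o:9][cH:1]1`. If it goes to the acyl oxygen, the reaction is `C[C:2](=[O:9])[CH:5]=[C:3]=[O:10].COC[C:4]#[CH:1]>>COC[c:4]1[o:9][c:2](C)[cH:5][c:3](=[O:10])[cH:1]1`. Each product is a six-membered ring holding one oxygen atom, and the two products differ in where the methoxymethyl group stands. The remaining changes, all in bond order, touch the same pairs of atoms on both paths: C2-C5, O9-C2, C5-C3, C3-O10 and C1-C4.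

That leaves three things open. How far has each new bond come at each transition state? How high is each barrier? Do the two transition states differ in how charge is spread over the reacting atoms? The drawings answer none of these, and each needs a number from the calculation.

Talk of how far a bond has come needs a definition: by bond order is meant the Wiberg bond order in the IAO basis, by charge the IAO charge, at B3LYP-D3(BJ)/def2-SVP. Now the two saddle points, one at a time. O9-C1 stands at 15% of its change in bond order at the transition state of the substituted carbon at ketene carbon path, and C3-C4 stands at 27% of its change in bond order. And with the partners exchanged? O9-C4 stands at 14% of its change in bond order at the transition state of the substituted carbon at acyl oxygen path, and C3-C1 stands at 34% of its change in bond order.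

These percentages carry no energy, and the height of each barrier is a separate question. Both paths start from the same two molecules, which puts them on one scale. Energies are given in electronic energy at ωB97M-V/def2-TZVP//B3LYP-D3(BJ)/def2-SVP in the gas phase, unless something else is named, and a barrier is counted from the separated molecules. On that scale, going from the substituted carbon at ketene carbon path to the substituted carbon at acyl oxygen path lowers the barrier in electronic energy above the separated molecules at ωB97M-V/def2-TZVP//B3LYP-D3(BJ)/def2-SVP in the gas phase by 2.8 kcal/mol, from 22.8 kcal/mol to 20.0 kcal/mol. Between the two, the substituted carbon at acyl oxygen path is favoured over the substituted carbon at ketene carbon path, of the paths computed.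

What, then, sets the two transition states apart? One question is how the new bonds of the acyl oxygen path stand against each other. C3-C1 is further along than O9-C4 at the transition state of the substituted carbon at acyl oxygen path. Another is where these structures lie between the starting molecules and the products. Here, the transition state is early in both paths.

Next come the atoms themselves. Does the acyl oxygen carry the same charge in both structures? The charge on O9 at the transition state of the substituted carbon at acyl oxygen path, -0.46 e, is more negative than that at the transition state of the substituted carbon at ketene carbon path, -0.43 e. And the ketene carbon? The charge on C3 at the transition state of the substituted carbon at ketene carbon path, 0.43 e, and that at the transition state of the substituted carbon at acyl oxygen path, 0.43 e, are about the same.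

The two carbons of the triple bond have exchanged partners, and each has to be read in its own setting. The oxygen reaches for C1 on one path and for C4 on the other. One structure shows C1 with a charge of -0.07 e at the transition state of the substituted carbon at ketene carbon path, beside C4 with a charge of -0.12 e. The other shows C4 with a charge of 0.11 e at the transition state of the substituted carbon at acyl oxygen path, beside C1 with a charge of -0.26 e.

A sceptic still has to ask about the two ends of the paths. Do the two ring products differ in energy? The reaction energy in electronic energy between the separate, relaxed molecules of the two sides at ωB97M-V/def2-TZVP//B3LYP-D3(BJ)/def2-SVP in the gas phase on the substituted carbon at ketene carbon path, -59.8 kcal/mol, and that on the substituted carbon at acyl oxygen path, -59.1 kcal/mol, are about the same.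

And how do the barriers stand at the level used for the geometries? There, the barrier in electronic energy above the separated molecules at B3LYP-D3(BJ)/def2-SVP in the gas phase on the substituted carbon at ketene carbon path, 14.1 kcal/mol, is higher than that on the substituted carbon at acyl oxygen path, 11.8 kcal/mol.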